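How high is the barrier of this step, and how can one saddle point carry several different barriers?

Start with the drawing: `O=[N+]([O-])c1cccc([C:7]([O:3][CH2:8][C:9]#[CH:2])=[CH2:6])c1>>O=[N+]([O-])c1cccc([C:7](=[O:3])[CH2:6][CH:2]=[C:9]=[CH2:8])c1`. C7 bears the aryl ring, with its nitro group in the meta position, and C7 is double-bonded to the methylene carbon C6. C7 also carries O3, and O3 carries the propargyl chain: the methylene carbon C8, then C9, triple-bonded to the terminal carbon C2. Between the drawn sides, C6-C2 forms and O3-C8 breaks. C7-O3 rises to a double bond, and C6-C7 drops to a single bond. C8-C9 rises to a double bond, and C9-C2 drops from a triple to a double bond. At the transition state the reacting atoms form a ring of six atoms. The step drawn here, read from left to right, is a propargyl Claisen-type [3,3]-sigmatropic rearrangement to an allene.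

Before any numbers, here is what a forecaster expected from these structures. The forecaster reasoned that the aryl ring would stabilise both ends and the transition state about equally. It expected the remote nitro group to do little for the barrier. The forecaster argued that a new bond landing on a linear carbon should tighten the ring and cost energy. For the overall energy, the forecaster judged that gaining a carbonyl conjugated with the aryl ring should pay strongly. It expected the change from alkyne to allene to trim that gain.

Now we need a convention. Barriers are counted from the reactant at its lowest located minimum; unless something else is named they are given in electronic energy, in the gas phase, at ωB97M-V/def2-TZVP//B3LYP-D3(BJ)/def2-SVP. For this saddle point the calculation finds a barrier in electronic energy above the reactant at its lowest located minimum at ωB97M-V/def2-TZVP//B3LYP-D3(BJ)/def2-SVP in the gas phase that comes to 29.2 kcal/mol. The blind forecast of 31.0 kcal/mol for the barrier in electronic energy above the reactant at its lowest located minimum at ωB97M-V/def2-TZVP//B3LYP-D3(BJ)/def2-SVP in the gas phase was 1.8 kcal/mol too high, which counts as a hit.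

The same saddle point also carries a barrier in electronic energy above the minimum at the reactant end of the path at ωB97M-V/def2-TZVP//B3LYP-D3(BJ)/def2-SVP in the gas phase that comes to 27.0 kcal/mol.

Now hold the geometries fixed and change the level. The barrier in electronic energy above the reactant at its lowest located minimum in the gas phase, always with the saddle point and the minima on both sides as optimised at B3LYP-D3(BJ)/def2-SVP, comes to 24.4 kcal/mol at B3LYP-D3(BJ)/def2-SVP, 29.2 kcal/mol at M06-2X/6-311+G(d,p), 24.6 kcal/mol at PBE0-D3(BJ)/def2-SVP, 24.2 kcal/mol at PBE0-D3(BJ)/def2-TZVP and 29.2 kcal/mol at ωB97M-V/def2-TZVP. Each shift can be read against the level of the geometries. In electronic energy in the gas phase, the change from B3LYP-D3(BJ)/def2-SVP to M06-2X/6-311+G(d,p)//B3LYP-D3(BJ)/def2-SVP raises the barrier, counted from the reactant at its lowest located minimum, by 4.8 kcal/mol. Next, in electronic energy in the gas phase, the change from B3LYP-D3(BJ)/def2-SVP to PBE0-D3(BJ)/def2-SVP//B3LYP-D3(BJ)/def2-SVP moves the barrier, counted from the reactant at its lowest located minimum, by 0.2 kcal/mol, which counts as about the same. Then, in electronic energy in the gas phase, the change from B3LYP-D3(BJ)/def2-SVP to PBE0-D3(BJ)/def2-TZVP//B3LYP-D3(BJ)/def2-SVP moves the barrier, counted from the reactant at its lowest located minimum, by 0.2 kcal/mol, which counts as about the same.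

Last, look at where the step leads. The path ends with a -27.5 kcal/mol reaction energy in electronic energy between the minima at the two ends of the path at ωB97M-V/def2-TZVP//B3LYP-D3(BJ)/def2-SVP in the gas phase. The calculation also reaches a -29.6 kcal/mol reaction energy in electronic energy between the minima at the two ends of the path at B3LYP-D3(BJ)/def2-SVP in the gas phase. It closes with a -25.9 kcal/mol reaction energy in electronic energy between the separate, relaxed molecules of the two sides at ωB97M-V/def2-TZVP//B3LYP-D3(BJ)/def2-SVP in the gas phase. The blind forecast of -15.0 kcal/mol for the reaction energy in electronic energy between the separate, relaxed molecules of the two sides at ωB97M-V/def2-TZVP//B3LYP-D3(BJ)/def2-SVP in the gas phase was 10.9 kcal/mol too high.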